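On seeing `[CH2:2]=[C:9]=[CH:3][C:5](=C)[NH:4]C`, the forecaster thought of a fragmentation through a ring of six reacting atoms. The drawn structures fix the bookkeeping. H4 sits on N4, which also carries a methyl group. N4 is bonded to C5, and C5 is bonded to C3. C3 opens the three-carbon cumulated chain that runs through C9 to the terminal methylene carbon C2. In the products `[CH:3]#[C:9][CH3:2]` and `C=[C:5]=[N:4]C`, the former H4 is found on C2. The C2-H4 bond forms, the N4-H4 bond breaks, and the C5-C3 bond breaks. The ring of reacting atoms therefore reads H4, N4, C5, C3, C9, C2.

The forecaster reasoned that C5-C3 joins two trigonal carbons and should be costly to cleave. The forecaster held that the lone pair on nitrogen would help by pushing toward C5. It reasoned that the terminal carbon C2 should accept a hydrogen readily. The methyl group on nitrogen was thought to play no part. The forecaster judged that the two fragments would be less stabilized than the conjugated starting molecule, so that the reaction was expected to cost energy. To the forecaster, such a cost should move the transition state toward the product side. From this it expected a hydrogen that would be past the midpoint of its transfer. The bond to nitrogen should then be stretched, and the new bond to carbon should already be taking shape.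

Geometry comes before energy. In the starting molecule the calculation gives N4-H4 measuring 1.01 Å at the reactant end of the path and C5-C3 measuring 1.48 Å. At the saddle point it finds 1.23 Å for C2-H4 and 1.55 Å for N4-H4 and 1.98 Å for C5-C3 at the transition state. In the alkyne fragment the finished bond appears as C2-H4 measuring 1.10 Å at the product end of the path.

Distances give one view of the saddle point, and the electronic bookkeeping gives another; here charges are IAO charges and bond orders are Wiberg bond orders in the IAO basis. For the hydrogen transfer the calculation yields a C2-H4 bond order of 0.62 at the transition state and an N4-H4 bond order of 0.27. Expressed as progress, C2-H4 stands at 67% of its change in bond order, and N4-H4 stands at 71% of its change in bond order. By the criterion of the calculation, N4-H4 and C2-H4 are about equally far along at the transition state. For the carbon skeleton, C5-C3 stands at 59% of its change in bond order at the transition state. Between the two breaking bonds, the bond order of N4-H4 at the transition state, 0.27, is smaller than that of C5-C3, 0.43. Over all of them, on average the three forming and breaking bonds stand at 65% of their change in bond order at the transition state. The neighbouring bonds of the ring take part as well: the calculation gives an N4-C5 bond order of 1.61, a C9-C3 bond order of 2.41 and a C2-C9 bond order of 1.28. As for the course of the reaction, the path runs in one stage, and along the path C2-H4 and C5-C3 change together.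

The charge on the migrating hydrogen can be followed too. The calculation assigns H4 with a charge of 0.25 e at the reactant end of the path and H4 with a charge of 0.20 e at the transition state. The accepting carbon appears as C2 with a charge of -0.33 e at the reactant end of the path and C2 with a charge of -0.39 e at the transition state.

The energies need a convention: barriers are counted from the minimum at the reactant end of the path; unless something else is named they are given in electronic energy, in the gas phase, at B3LYP-D3(BJ)/def2-SVP. The calculation gives a barrier of 66.2 kcal/mol in electronic energy above the minimum at the reactant end of the path at B3LYP-D3(BJ)/def2-SVP in the gas phase. For the whole step it gives a reaction energy of 32.5 kcal/mol in electronic energy between the minima at the two ends of the path at B3LYP-D3(BJ)/def2-SVP in the gas phase.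

The guesses can now be taken one at a time. On the position of the saddle point along the path, the blind forecast that the transition state would be late holds: the transition state is late. On the bond to carbon, the blind forecast of 1.38 Å for C2-H4 at the transition state came out 0.15 Å too long, which counts as a hit. On the bond to nitrogen, the forecast of 1.32 Å for N4-H4 came out 0.23 Å too short. On the height of the climb, the blind forecast of 38.0 kcal/mol for the barrier in electronic energy above the minimum at the reactant end of the path at B3LYP-D3(BJ)/def2-SVP in the gas phase came out 28.2 kcal/mol too low.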